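`Clc1ccc([N:1]=[N+:3]=[N-:7])cc1.O=C[CH:8]=[CH2:2]>>O=C[C@@H:8]1[N:1](c2ccc(Cl)cc2)[N:3]=[N:7][CH2:2]1`

`Clc1ccc([N:1]=[N+:3]=[N-:7])cc1.C[CH:8]=[CH2:2]>>C[C@H:8]1[N:1](c2ccc(Cl)cc2)[N:3]=[N:7][CH2:2]1`

The pair shown is made of two reactions of a single class: each time, from left to right as drawn, a 1,3-dipolar cycloaddition of an azide to an alkene.

One swap separates the two drawings: the formyl member has a formyl group on C8 where the methyl member has a methyl group. Left-hand side, each time: two separate molecules, an azide and an alkene. The azide is a chain of three nitrogens, N1, N3, N7, with a para-chlorophenyl ring on N1, a formal plus on N3 and a formal minus on N7. The alkene is the double bond C8-C2, with C2 a methylene end and C8 the substituted carbon. Right-hand side, each time: one molecule with a ring of five atoms, running C8, N1, N3, N7, C2 and back to C8. New bonds in both members: N1-C8 and N7-C2. No pair of atoms is left unbonded: C8-C2 drops to a single bond, N1-N3 drops to a single bond, and the formal charges on N3 and N7 are gone. Position of the swapped group: attached directly to C8, an atom whose bonds change. On the left-hand side C8 is an alkene carbon; on the right-hand side it is a ring carbon bonded to C2 and N1, and the group is still attached to it.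

Neither the kind of energy nor the medium changes: each number is an electronic reaction energy in the gas phase; the four numbers rest on the structures optimised at B3LYP-D3(BJ)/def2-SVP; both reaction energies are defined alike: the difference between the separate, relaxed molecules of the two sides, with the left-hand side subtracted; two reaction energies within 1.0 kcal/mol of each other are too close to call; otherwise the more negative one is named as the lower.

The reaction energies at B3LYP-D3(BJ)/def2-SVP are -24.2 kcal/mol (the formyl member) and -28.6 kcal/mol (the methyl member); the two differ by 4.4 kcal/mol, with the methyl member the lower.

The formyl member's reaction energy at B3LYP-D3(BJ)/def2-TZVP amounts to -17.8 kcal/mol, the methyl member's to -22.3 kcal/mol; the two differ by 4.5 kcal/mol, with the methyl member the lower.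

On paper, the methyl member's reaction forwards and the formyl member's backwards add up to an exchange, whose energy is the methyl member's reaction energy less the formyl member's.

The formyl member's reaction energy shifts by +6.4 kcal/mol between B3LYP-D3(BJ)/def2-SVP and B3LYP-D3(BJ)/def2-TZVP; the methyl member's shifts by +6.3 kcal/mol; that takes the difference from -4.4 kcal/mol to -4.5 kcal/mol: a change of 0.1 kcal/mol.

From 758 reactions of this class 837 pairs were formed and counted: a pair's difference changes by a median of 0.5 kcal/mol, against 6.8 kcal/mol for a reaction energy alone, both as sizes; in eight pairs out of ten the change is 1.0 kcal/mol or less; of 574 pairs with a lower member at B3LYP-D3(BJ)/def2-SVP, that member is still the lower at B3LYP-D3(BJ)/def2-TZVP in 490, the other one in 1, and the call is too close in 83; this pair was itself counted for the class.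

On a further pair from this class, the difference at B3LYP-D3(BJ)/def2-SVP serves as the estimate at B3LYP-D3(BJ)/def2-TZVP, to within 1.0 kcal/mol eight times out of ten; of the 574 ranked pairs the ranking survives in 490; single reaction energies are shifted at least twice as much, 6.8 kcal/mol against 0.5 kcal/mol in the median; the 1.0 kcal/mol reflects how the differences scatter, not how accurate either level is.

Carried over unchanged, this pair's difference would be off by 0.1 kcal/mol, within the 1.0 kcal/mol allowed; the ranking is the same both times: the methyl member lies lower at B3LYP-D3(BJ)/def2-SVP and at B3LYP-D3(BJ)/def2-TZVP.

How often such an estimate holds was counted on some computed cases of the class; for further cases it may hold less often.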